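`O=[C:6]1[CH2:8][C@:3](C2CC2)(C(F)(F)F)[O:5]1`

C8-C6 and C3-O5 are the bonds that have to break in `O=[C:6]1[CH2:8][C@:3](C2CC2)(C(F)(F)F)[O:5]1>>O=[C:6]=[O:5].FC(F)(F)[C:3](C1CC1)=[CH2:8]`, and no pair of atoms that are apart in the reactant ends up bonded. As drawn, from left to right, this step is a loss of carbon dioxide from a beta-lactone ([2+2] cycloreversion to an alkene). The reactant `O=[C:6]1[CH2:8][C@:3](C2CC2)(C(F)(F)F)[O:5]1` is a single molecule built on a four-membered ring of three carbons and one oxygen, with a carbonyl group as part of that ring. C6 is the carbonyl carbon: it bears the exocyclic oxygen and is bonded to the ring oxygen O5 and to C8. C8 is a methylene carbon between C6 and C3. C3 is bonded to O5 and C8 in the ring, carries a cyclopropyl group and a trifluoromethyl group, and is drawn as a stereocentre. Two molecules stand on the product side. Carbon dioxide `O=[C:6]=[O:5]` holds C6, O5 and the former carbonyl oxygen, and O5-C6 rises to a double bond. The alkene `[CH2:8]=[C:3](C1CC1)C(F)(F)F` holds C3 and C8, and C8-C3 rises to a double bond. In that alkene C8 is a methylene end, and C3 is no longer a stereocentre. Electronic energies in the gas phase are used throughout; the two levels differ in how the energy is computed, not in the structures: the geometries are those of B3LYP-D3(BJ)/def2-SVP; reaction energies are differences between the separate, relaxed molecules of the two sides. This step's reaction energy reads -7.6 kcal/mol at B3LYP-D3(BJ)/def2-SVP and -14.7 kcal/mol at B3LYP-D3(BJ)/def2-TZVP; that is a shift of -7.1 kcal/mol. Over 172 counted steps of this class, the same change of level shifts the reaction energy by -6.0 kcal/mol in the median, by -6.7 kcal/mol to -5.1 kcal/mol in eight of ten; this step is among those counted and lies under that span. For a further step in this class, take 6.0 kcal/mol off its reaction energy at B3LYP-D3(BJ)/def2-SVP to estimate the one at B3LYP-D3(BJ)/def2-TZVP, usually to within 0.9 kcal/mol, that span's farthest reach from its median; that margin is on the change of level alone. Applied to this step, the rule turns -7.6 kcal/mol into -13.6 kcal/mol (less 6.0 kcal/mol), against -14.7 kcal/mol at B3LYP-D3(BJ)/def2-TZVP, 1.1 kcal/mol away, outside the margin.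

How often such an estimate holds was counted on some computed cases of the class; for further cases it may hold less often.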